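A: Start at the reactant end of the path, with `CC(C)(C)[C:1]1([N+:5](=[O:7])[O-:4])CC[CH2:3]1`. It is a four-membered ring. C1 carries a tert-butyl group and a nitro group, bound through N5, whose two oxygens are O4 and O7; N5 bears the positive formal charge and O4 the negative one. C3, a ring neighbour of C1, carries H3. The two remaining ring atoms are methylene carbons.

B: Now the other side of the arrow.

A: The whole reaction as drawn is `CC(C)(C)[C:1]1([N+:5](=[O:7])[O-:4])CC[CH2:3]1>>CC(C)(C)[C:1]1=[CH:3]CC1.[N:5](=[O:7])[OH:4]`. The step drawn here, read from left to right, is a five-centre loss of nitrous acid from a nitroalkane.

B: Read the bonds off that drawing.

A: H3-O4 forms, H3-C3 breaks and C1-N5 breaks. C3-C1 rises to a double bond, and the ring of `CC(C)(C)[C:1]1=[CH:3]CC1` keeps its four atoms, with the tert-butyl group still on C1. N5 leaves with both oxygens and with H3 in `O=NO`.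

B: Then there are three labelled bonds to follow along the path: H3-O4, H3-C3 and C1-N5.

A: Agreed. Unless something else is named, an energy here is an electronic energy at B3LYP-D3(BJ)/def2-SVP in the gas phase and a barrier is counted from the minimum at the reactant end of the path. By bond order is meant the Wiberg bond order in the IAO basis, by charge the IAO charge.

B: Show me those three bonds on the climb.

A: Take H3-O4 with H3-C3 and C1-N5: 51% into the stretch of the path in which the bonds change, the electronic energy at B3LYP-D3(BJ)/def2-SVP in the gas phase stands at 30.4 kcal/mol above the minimum at the reactant end of the path; H3-O4 is 1.85 Å long (bond order 0.06), H3-C3 is 1.10 Å long (0.86), C1-N5 is 2.19 Å long (0.44).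

B: Where does the transition state lie?

A: The transition state comes at 81% of the stretch of the path in which the bonds change. In the calculation the climb to it comes out as a 43.3 kcal/mol barrier in electronic energy above the minimum at the reactant end of the path at B3LYP-D3(BJ)/def2-SVP in the gas phase. Beside that stands a 45.3 kcal/mol barrier in electronic energy above the minimum at the reactant end of the path at ωB97M-V/def2-TZVP//B3LYP-D3(BJ)/def2-SVP in the gas phase.

B: How far have the bond changes come at that transition state?

A: Judged by how far the bond changes have come at the transition state, 61% on average (under 40% early, over 60% late), the transition state is late; the per cent of the stretch says where it lies on the way, which is another measure.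

B: And do H3-C3 and H3-O4 change together or one after the other?

A: Along the path H3-C3 and H3-O4 change together. H3-O4 reaches half of its change at 81% of the stretch of the path in which the bonds change, and H3-C3 reaches half of its change at 79% of that stretch.

B: And C1-N5, the bond that holds the nitro group on the ring?

A: C1-N5 reaches half of its change at 55% of that stretch.

B: Where do the three bonds stand further along the path?

A: 97% into the stretch of the path in which the bonds change, the electronic energy at B3LYP-D3(BJ)/def2-SVP in the gas phase stands at 33.3 kcal/mol above the minimum at the reactant end of the path; H3-O4 is 1.00 Å long (bond order 0.73), H3-C3 is 1.76 Å long (0.10), C1-N5 is 2.43 Å long (0.05). The path goes on beyond the point at 97% of that stretch: the energy there is still 13.2 kcal/mol above the minimum at the product end of the path. The calculation gives a reaction energy of 20.1 kcal/mol in electronic energy between the minima at the two ends of the path at B3LYP-D3(BJ)/def2-SVP in the gas phase.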